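`C[N:5](CN)[O:6][C:1](C)(C)C`

Student: If a paper quotes a barrier for this shift of a tert-butyl group from oxygen to nitrogen, how does that number depend on the level it was obtained at?

Tutor: Begin with the bonds. C1-N5 forms and C1-O6 breaks, and these are the only two bonds that change. In the reactant `C[N:5](CN)[O:6][C:1](C)(C)C` the quaternary carbon C1 of the tert-butyl group hangs on O6, and O6 is bonded to N5, which also carries a methyl group and an aminomethyl group. In the product `C[N+:5](CN)([O-:6])[C:1](C)(C)C` the same carbon sits on N5. The bond between N5 and O6 is still there, but the nitrogen now has four substituents and a formal positive charge, while the oxygen has one bond and a formal negative charge. So C1 moves from one atom to its direct neighbour, and a neutral molecule becomes one with separated formal charges.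

The saddle point for this migration and the minima on both sides of it were optimised at B3LYP-D3(BJ)/def2-SVP. The other two levels are single points on those same structures. That leaves several things open. How high is the barrier at the level of the geometries? What does each of the other levels do to it, and by how much?

A convention comes before any energy: barriers are counted from the minimum at the reactant end of the path; unless something else is named they are given in electronic energy, in the gas phase, at B3LYP-D3(BJ)/def2-SVP.

Take the shifts before the barriers, starting with the level that keeps the basis set of the geometries. In the calculation, set against B3LYP-D3(BJ)/def2-SVP, B3LYP/def2-SVP//B3LYP-D3(BJ)/def2-SVP raises the barrier, counted from the minimum at the reactant end of the path, by 2.0 kcal/mol, both in electronic energy in the gas phase. Then comes the level with another name in both of its parts, and here set against B3LYP-D3(BJ)/def2-SVP, M06-2X/def2-TZVP//B3LYP-D3(BJ)/def2-SVP raises the barrier, counted from the minimum at the reactant end of the path, by 4.6 kcal/mol, both in electronic energy in the gas phase.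

Now the barriers themselves, in the same order of levels. For the migration of C1, keeping the structures of the saddle point and of the minima on both sides as B3LYP-D3(BJ)/def2-SVP gave them, the barrier in electronic energy above the minimum at the reactant end of the path in the gas phase is 74.0 kcal/mol at B3LYP-D3(BJ)/def2-SVP, 76.0 kcal/mol at B3LYP/def2-SVP and 78.6 kcal/mol at M06-2X/def2-TZVP.

The reaction energies are a separate matter, since they compare the two minima only. The geometry's own level yields a reaction energy in electronic energy between the minima at the two ends of the path at B3LYP-D3(BJ)/def2-SVP in the gas phase that comes to 18.7 kcal/mol. The second level in our order has a reaction energy in electronic energy between the minima at the two ends of the path at B3LYP/def2-SVP//B3LYP-D3(BJ)/def2-SVP in the gas phase that comes to 22.2 kcal/mol. For the third, the single points give a reaction energy in electronic energy between the minima at the two ends of the path at M06-2X/def2-TZVP//B3LYP-D3(BJ)/def2-SVP in the gas phase that comes to 17.6 kcal/mol.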